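Look first at the two partners as drawn, `[CH2-:5]/[N+:2](C)=[CH:8]\[C:1](C)=[O:4]` and `[CH2:3]=[CH:10][Se]C`. In the first, N2 carries a methyl group and a formal positive charge, C5 is a methylene end with a formal negative charge, and C8 carries an acetyl group. In the second, C10 carries the methylselenyl group and C3 is the bare methylene end of the double bond. What has to happen? The new bonds C5-C10 and C8-C3 form, and C3-C10 and N2-C8 each drop to a single bond. The product, `C[Se][C@H]1C[C@@H](C(C)=O)N(C)C1`, is a five-membered ring with one nitrogen in it.

As drawn, from left to right, this step is a 1,3-dipolar cycloaddition of an azomethine ylide to an alkene.

How hard should that be? From the structures one would expect the acetyl group to spread the negative charge and temper the nucleophilicity of the ylide. The forecaster judged the selenium-bearing alkene a weak acceptor and the orbital matching moderate. Those two points should fix the height of the barrier above the separated molecules. And the energy released? The forecaster reasoned that turning two pi bonds into two sigma bonds and quenching a high-energy dipole should be strongly downhill. The forecaster expected the acetyl stabilisation and the lost selenium-alkene conjugation to trim this somewhat.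

Now to the numbers. Unless something else is named, an energy here is an electronic energy at ωB97M-V/def2-TZVP on geometries from B3LYP-D3(BJ)/def2-SVP in the gas phase, and a barrier is counted from the separated molecules. The climb to the exo transition state, with the acetyl carbonyl s-cis to the N2-C8 double bond, comes out as a 5.6 kcal/mol barrier in electronic energy above the separated molecules at ωB97M-V/def2-TZVP//B3LYP-D3(BJ)/def2-SVP in the gas phase. The blind forecast of 14.0 kcal/mol for the barrier in electronic energy above the separated molecules at ωB97M-V/def2-TZVP//B3LYP-D3(BJ)/def2-SVP in the gas phase lies 8.4 kcal/mol over the calculated value.

You can quote that same saddle point in other kinds of energy, so walk through them. Start with the zero-point correction, which gives a 7.2 kcal/mol barrier in electronic energy with zero-point energy above the separated molecules at ωB97M-V/def2-TZVP//B3LYP-D3(BJ)/def2-SVP in the gas phase. Next comes a 6.6 kcal/mol barrier in enthalpy above the separated molecules at ωB97M-V/def2-TZVP//B3LYP-D3(BJ)/def2-SVP in the gas phase. Then you reach a 20.5 kcal/mol barrier in free energy (harmonic, 1 atm) above the separated molecules at ωB97M-V/def2-TZVP//B3LYP-D3(BJ)/def2-SVP in the gas phase. With the low modes handled after Grimme, the figure is a 21.1 kcal/mol barrier in free energy (low modes after Grimme, 1 atm) above the separated molecules at ωB97M-V/def2-TZVP//B3LYP-D3(BJ)/def2-SVP in the gas phase.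

For dissolved molecules the standard state of a free energy is a molar concentration of each species in place of a fixed pressure. On that footing you find an 18.6 kcal/mol barrier in free energy (harmonic, 1 M) above the separated molecules at ωB97M-V/def2-TZVP//B3LYP-D3(BJ)/def2-SVP in the gas phase. The Grimme treatment then gives a 19.2 kcal/mol barrier in free energy (low modes after Grimme, 1 M) above the separated molecules at ωB97M-V/def2-TZVP//B3LYP-D3(BJ)/def2-SVP in the gas phase.

Where does the count begin? The path offers a second zero beside the one used so far. From that second zero the calculation has a 13.0 kcal/mol barrier in electronic energy above the complex of the two partners at ωB97M-V/def2-TZVP//B3LYP-D3(BJ)/def2-SVP in the gas phase. The same starting point yields a 16.0 kcal/mol barrier in free energy (harmonic, 1 atm) above the complex of the two partners at ωB97M-V/def2-TZVP//B3LYP-D3(BJ)/def2-SVP in the gas phase. How far apart do the two zeros lie? Counted from the complex of the two partners the barrier in electronic energy at B3LYP-D3(BJ)/def2-SVP in the gas phase is 9.8 kcal/mol higher than counted from the separated molecules. The depth of the complex is no sharp number here: in a double-zeta basis close partners borrow each other's basis functions, and that lowers both the complex and the transition state by a few kcal/mol against the separated molecules.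

What remains is the far end of the path, where the calculation arrives at a reaction energy in electronic energy between the separate, relaxed molecules of the two sides at ωB97M-V/def2-TZVP//B3LYP-D3(BJ)/def2-SVP in the gas phase that comes to -55.1 kcal/mol. The blind forecast of -38.0 kcal/mol for the reaction energy in electronic energy between the separate, relaxed molecules of the two sides at ωB97M-V/def2-TZVP//B3LYP-D3(BJ)/def2-SVP in the gas phase lies 17.1 kcal/mol over the calculated value.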